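Start with the bonds you have to make and break in `Fc1ccc([NH2+:4][BH3-:6])cc1.C[C:1](CF)=[O:5]>>Fc1ccc([NH:4][BH2:6])cc1.C[C@H:1](CF)[OH:5]`. H4-O5 and H6-C1 have to form, H4-N4 and B6-H6 have to break, and C1-O5 drops to a single bond. The step drawn here, read from left to right, is a transfer of two hydrogens from an amine borane to a carbonyl group.

Now read the left side with me. In `[BH3-:6][NH2+:4]c1ccc(F)cc1`, N4 carries the six-membered ring, B6 and two hydrogens, one of which is H4, and the ring bears a fluorine opposite N4. The formal charges sit side by side: plus on N4, minus on B6. H6 is one of the three hydrogens on B6. In `C[C:1](=[O:5])CF`, C1 carries a methyl group, a fluoromethyl group and the double bond to O5.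

Now the right side. In `[BH2:6][NH:4]c1ccc(F)cc1`, N4 and B6 are still bonded, each having given up one hydrogen. In `C[C@@H:1]([OH:5])CF`, C1 holds the former H6 and O5 holds the former H4, and C1 has four different neighbours. You see the bookkeeping: H4 leaves a nitrogen and arrives on an oxygen, H6 leaves a boron and arrives on a carbon. The two hydrogens start on neighbouring atoms, N4 and B6, and they end on neighbouring atoms, O5 and C1.

That gives you four bonds to hold in your head as you walk the path with me. Here is how we keep score. Energies are given in electronic energy at B3LYP-D3(BJ)/def2-SVP in the gas phase and a barrier is counted from the complex of the two partners, unless something else is named. By bond order is meant the Wiberg bond order in the IAO basis.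

Look at the four bonds around H4 and H6. 26% into the stretch of the path in which the bonds change, the electronic energy at B3LYP-D3(BJ)/def2-SVP in the gas phase stands at 10.8 kcal/mol above the complex of the two partners; H4-O5 is 1.50 Å long (bond order 0.18), H6-C1 is 1.58 Å long (0.24), H4-N4 is 1.07 Å long (0.70), B6-H6 is 1.28 Å long (0.69).

Where does the transition state lie? 33% of the stretch of the path in which the bonds change lies before the transition state. How high does it stand? The climb comes out as an 11.9 kcal/mol barrier in electronic energy above the complex of the two partners at B3LYP-D3(BJ)/def2-SVP in the gas phase. Beside it stands a 16.1 kcal/mol barrier in electronic energy above the complex of the two partners at ωB97M-V/def2-TZVP//B3LYP-D3(BJ)/def2-SVP in the gas phase. How far have the four bonds come at that point? The four forming and breaking bonds have made 37% of their change in bond order at the transition state, on average: by that measure (under 40% early, over 60% late) it is early; where it lies on the way, in per cent of the stretch, is another measure.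

Do the bonds change together or one after the other? Along the path H4-O5 and H4-N4 change together. The path runs in one stage. What about the two bonds that break? At the transition state, B6-H6 is further along than H4-N4. And the two bonds on H6? B6-H6 and H6-C1 are about equally far along at the transition state.

Turn now to the former H4 on O5 and the former H6 on C1. 100% into the stretch of the path in which the bonds change, the electronic energy at B3LYP-D3(BJ)/def2-SVP in the gas phase stands at 9.5 kcal/mol below the complex of the two partners; H4-O5 is 0.97 Å long (bond order 0.81), H6-C1 is 1.11 Å long (0.88), H4-N4 is 2.00 Å long (0.06), B6-H6 is 1.98 Å long (0.06).

Note that the point at 100% of that stretch is not the path's end: its energy stands 7.5 kcal/mol above the minimum at the product end of the path. The calculation gives a -17.0 kcal/mol reaction energy in electronic energy between the minima at the two ends of the path at B3LYP-D3(BJ)/def2-SVP in the gas phase.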